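A: The forecaster saw two drawn structures, the list of bonds that change, and the level and medium. It saw no number of the calculation. The reactant is `C[N:9]([CH2:2]O)/[C:8](O)=[N:7]/N` and the product is `C/N=C(/O)N(N)CO`.

B: What do the drawings alone say?

A: In the reactant C2, the carbon of the hydroxymethyl group, is bonded to N9, which also bears a methyl group. In the product C2 is bonded to N7, which bears the amino group. So C2-N7 forms and C2-N9 breaks. C8 stands between the two nitrogens, and the four reacting atoms make a ring of four at the saddle point.

B: And the double bond at C8?

A: It is drawn to N7 in the reactant and to N9 in the product.

B: How did the forecaster reason toward a barrier?

A: The forecaster reasoned that a saturated carbon bound to both nitrogens at once in a four-membered arrangement would be electronically unfavourable. It thought the hydroxyl oxygen on C2 could support some positive charge there. The forecaster judged that both nitrogens would give the partial bonds some support. It expected the climb to be costly all the same.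

B: And the look of the transition state?

A: The forecaster thought the two sides should be close in energy, so it expected C2 to be roughly equidistant from N7 and N9. It guessed both partial bonds would be stretched over a normal single bond, and it expected the forming one to be marginally the longer. It concluded that the transition state would be central.

B: Then the geometry.

A: The saddle point shows 2.25 Å for C2-N7 and 2.38 Å for C2-N9 at the transition state. The guess that the forming bond would be the longer does not hold.

B: How far has each bond changed there? Say what the measures are.

A: On the measures: the charges are IAO charges and the bond orders are of Wiberg's kind, in the IAO basis, at B3LYP-D3(BJ)/def2-SVP on the data set's geometries. On how far each has come: C2-N7 has made 34% of its change in bond order at the transition state, and C2-N9 has made 77% of its change in bond order. On their mean: the two forming and breaking bonds have made 55% of their change in bond order on average.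

B: What of the bonds at C8, and the charge on the migrating carbon?

A: The calculation gives N9-C8 with a bond order of 1.51 and C8-N7 with a bond order of 1.31. It puts a charge of 0.08 e on C2.

B: Now the energies. On what footing?

A: On the convention: what follows is electronic energy at B3LYP-D3/TZVP in the gas phase wherever nothing else is named, with each barrier counted from the reactant as the data set optimised it on its own. Bond orders and charges are ours, at B3LYP-D3(BJ)/def2-SVP on the geometries of the RGD1 data set; the energies are that set's own, at B3LYP-D3/TZVP; the set assigned the saddle point to this reaction with a trained classifier, and it reports no path followed from it at a DFT level. The calculation gives a barrier in electronic energy at B3LYP-D3/TZVP in the gas phase (above the reactant as the data set optimised it on its own) that comes to 67.4 kcal/mol.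

B: And between the two sides?

A: The calculation gives a reaction energy of -4.8 kcal/mol in electronic energy at B3LYP-D3/TZVP in the gas phase (between the molecules of the two sides, each as the data set optimised it on its own). At this level it puts the two sides further apart in energy than was forecast, with the product the lower. For the way back it gives a reverse barrier of 72.2 kcal/mol in electronic energy at B3LYP-D3/TZVP in the gas phase (above the product as the data set optimised it on its own).

B: The verdicts, item by item. The barrier?

A: On the barrier: the blind forecast of 42.0 kcal/mol for the barrier in electronic energy at B3LYP-D3/TZVP in the gas phase (above the reactant as the data set optimised it on its own) was 25.4 kcal/mol too low.

B: The forming bond?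

A: On C2-N7: the blind forecast of 2.05 Å for C2-N7 at the transition state was 0.20 Å too short.

B: The breaking bond?

A: On C2-N9: the forecast of 2.00 Å for C2-N9 was 0.38 Å too short.

B: And the position of the transition state?

A: On the position: the blind forecast that the transition state would be central holds: the transition state is central.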